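At the reactant end of the path two molecules stand as drawn, and neither of the new bonds is present yet. The whole step reads `CC(=O)/[CH:8]=[N+:7](/C)[CH2-:5].CC(=O)[C:4](C)=[CH2:2]>>CC(=O)[C@@H:8]1[N:7](C)[CH2:5][C@@:4](C)(C(C)=O)[CH2:2]1`. As drawn, from left to right, this step is a 1,3-dipolar cycloaddition of an azomethine ylide to an alkene. In the azomethine ylide, `CC(=O)/[CH:8]=[N+:7](/C)[CH2-:5]`, the methylene carbon C5 is bonded to N7; N7 carries a methyl group and is doubly bonded to C8, and C8 bears an acetyl group and one hydrogen. In the alkene, `CC(=O)[C:4](C)=[CH2:2]`, the methylene end C2 is doubly bonded to C4, and C4 bears a methyl group and an acetyl group of its own. Two bonds form, C8-C2 and C5-C4, and C2-C4 and N7-C8 each drop to a single bond. The drawn product, `CC(=O)[C@H:8]1[CH2:2][C@:4](C)(C(C)=O)[CH2:5][N:7]1C`, holds a five-membered ring with one nitrogen atom. Inside it, N7 keeps its methyl group and stands between C5 and C8. C2 and C5 are methylene links on either side of C4, and the acetyl groups sit on C8 and C4, both of them drawn as stereocentres.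

For the path itself, unless something else is named, barriers are counted from the complex of the two partners and given in electronic energy, in the gas phase, at B3LYP-D3(BJ)/def2-SVP. In the same way, by bond order is meant the Wiberg bond order in the IAO basis, by charge the IAO charge. The atoms to look at are C8 with C2 and C5 with C4. At 1% of the stretch of the path in which the bonds change, the electronic energy at B3LYP-D3(BJ)/def2-SVP in the gas phase is 1.6 kcal/mol above the complex of the two partners, with C8-C2 at 2.70 Å (bond order 0.10), C5-C4 at 2.83 Å (0.06).

Where does the transition state lie? In the calculation, the transition state comes at 39% of the stretch of the path in which the bonds change. How high does it stand above the complex? The calculation gives a barrier of 5.3 kcal/mol above the complex of the two partners, in electronic energy at B3LYP-D3(BJ)/def2-SVP in the gas phase. Right beside it stands a barrier of 6.5 kcal/mol above the complex of the two partners, in electronic energy at ωB97M-V/def2-TZVP//B3LYP-D3(BJ)/def2-SVP in the gas phase. And how far have the two forming bonds come at the transition state? Early or late is judged here by the bond orders: on average the two forming bonds have come 30% of their way at the transition state (early under 40%, late over 60%), which makes it early; the place on the way, in per cent of the stretch, is a second measure. Along the path the bonds change in one stage. The transition state on this path has the endo shape, with the acetyl group on the alkene as reference group.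

Past the transition state, the bonds to look at again are C8-C2 and C5-C4. At 96% of the stretch of the path in which the bonds change, the electronic energy at B3LYP-D3(BJ)/def2-SVP in the gas phase is 24.3 kcal/mol below the complex of the two partners, with C8-C2 at 1.59 Å (bond order 0.93), C5-C4 at 1.76 Å (0.82). At 96% of that stretch the path is not yet at its end: the energy there lies 8.2 kcal/mol above the minimum at the product end of the path. The step as a whole has a reaction energy of -32.5 kcal/mol between the minima at the two ends of the path, in electronic energy at B3LYP-D3(BJ)/def2-SVP in the gas phase. For steps of this kind the more reliable ωB97M-V/def2-TZVP puts the reaction energy about 9 kcal/mol lower than B3LYP-D3(BJ)/def2-SVP does, which would make it about -42 kcal/mol for this step.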